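In the azide `CS(=O)(=O)[N:7]=[N+:6]=[N-:3]` a methanesulfonyl group sits on N7, and the chain of three nitrogens runs from N7 through N6 to the terminal N3. In the alkyne `COC(=O)[C:5]#[C:4]C(F)(F)F` the triple bond joins C4 and C5: C5 carries a methyl ester group, C4 a trifluoromethyl group. Both alkyne carbons bear a substituent, and neither bears a hydrogen.

Drawn in full, with labels on the reacting atoms, the step is `CS(=O)(=O)[N:7]=[N+:6]=[N-:3].COC(=O)[C:5]#[C:4]C(F)(F)F>>COC(=O)[c:5]1[n:3][n:6][n:7](S(C)(=O)=O)[c:4]1C(F)(F)F`. As drawn, from left to right, this step is a 1,3-dipolar cycloaddition of an azide to an alkyne.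

Which atoms become joined? Two bonds form, N7-C4 and N3-C5. The product has a five-membered ring made of N7, N6, N3, C5 and C4. In that ring the sulfonyl group stands on N7, which is bonded to C4 with its trifluoromethyl group, and C5 with its ester group is bonded to N3.

Where do the structures of the path come from? The saddle point and the minima on both sides were optimised at B3LYP-D3(BJ)/def2-SVP, and each other level named below is a single point on those geometries.

How high is the barrier at the level of the geometries, and what is the reaction energy? Unless something else is named, barriers are counted from the separated molecules and given in electronic energy, in the gas phase, at B3LYP-D3(BJ)/def2-SVP. The step has a barrier of 11.1 kcal/mol at B3LYP-D3(BJ)/def2-SVP in the gas phase, in electronic energy, above the separated molecules. For the reaction as a whole, the calculation finds a -67.0 kcal/mol reaction energy at B3LYP-D3(BJ)/def2-SVP in the gas phase, in electronic energy, between the separate, relaxed molecules of the two sides.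

What does PBE0-D3(BJ)/def2-TZVP give for the same structures? This saddle point now stands at a barrier of 15.8 kcal/mol at PBE0-D3(BJ)/def2-TZVP//B3LYP-D3(BJ)/def2-SVP in the gas phase, in electronic energy, above the separated molecules. The step comes with a -65.4 kcal/mol reaction energy at PBE0-D3(BJ)/def2-TZVP//B3LYP-D3(BJ)/def2-SVP in the gas phase, in electronic energy, between the separate, relaxed molecules of the two sides. Set against B3LYP-D3(BJ)/def2-SVP, PBE0-D3(BJ)/def2-TZVP//B3LYP-D3(BJ)/def2-SVP raises the barrier, counted from the separated molecules, by 4.7 kcal/mol; both barriers are in electronic energy in the gas phase.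

And a different functional, ωB97X-D/6-311+G(d,p)? Here the calculation arrives at a barrier of 17.7 kcal/mol at ωB97X-D/6-311+G(d,p)//B3LYP-D3(BJ)/def2-SVP in the gas phase, in electronic energy, above the separated molecules. Alongside it stands a -65.2 kcal/mol reaction energy at ωB97X-D/6-311+G(d,p)//B3LYP-D3(BJ)/def2-SVP in the gas phase, in electronic energy, between the separate, relaxed molecules of the two sides. Set against B3LYP-D3(BJ)/def2-SVP, ωB97X-D/6-311+G(d,p)//B3LYP-D3(BJ)/def2-SVP raises the barrier, counted from the separated molecules, by 6.6 kcal/mol; both barriers are in electronic energy in the gas phase.

One question remains: what happens when that functional stays and the basis set is exchanged? The level to look at is ωB97X-D/def2-TZVP. On the same structures it yields a barrier of 21.2 kcal/mol at ωB97X-D/def2-TZVP//B3LYP-D3(BJ)/def2-SVP in the gas phase, in electronic energy, above the separated molecules. For the two sides of the step there is a -61.0 kcal/mol reaction energy at ωB97X-D/def2-TZVP//B3LYP-D3(BJ)/def2-SVP in the gas phase, in electronic energy, between the separate, relaxed molecules of the two sides. Set against B3LYP-D3(BJ)/def2-SVP, ωB97X-D/def2-TZVP//B3LYP-D3(BJ)/def2-SVP raises the barrier, counted from the separated molecules, by 10.1 kcal/mol; both barriers are in electronic energy in the gas phase.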